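A: In `COC(=O)c1ccc([C:8]#[N+:2][N-:5][C:3](C)=[O:4])cc1>>COC(=O)c1ccc(-[c:8]2[n:2][n:5][c:3](C)[o:4]2)cc1`, C8-O4 is the new bond, and the drawing marks nothing as broken.

B: And the other bonds along the chain?

A: C8-N2 is drawn triple on the left and stands in the ring on the right. C3-O4 is drawn double on the left, N5-C3 is drawn single, and both of them stand in the ring on the right as well.

B: Where do the formal charges sit?

A: The plus is on N2, the minus on N5. O4 is the carbonyl oxygen on C3, which also carries the methyl group. C8 carries the benzene ring, with the ester group at its para position.

B: C8, N2, N5, C3 and O4 make up the chain, so a ring closes between its ends. Name the step.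

A: The step drawn here, read from left to right, is a ring closure of an N-acyl nitrile imine to a 1,3,4-oxadiazole.

B: Then the questions are open. How high is the saddle point, from which starting point is it counted, and how far does the number move with level and medium?

A: Barriers are counted from the reactant at its lowest located minimum; unless something else is named they are given in electronic energy, in the gas phase, at ωB97M-V/def2-TZVP//B3LYP-D3(BJ)/def2-SVP. The calculation finds a barrier in electronic energy above the reactant at its lowest located minimum at ωB97M-V/def2-TZVP//B3LYP-D3(BJ)/def2-SVP in the gas phase that comes to 4.4 kcal/mol.

B: This is one molecule, with no partner to separate. Does the minimum at the reactant end of the path make a starting point of its own?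

A: Counted from there, the step has a barrier in electronic energy above the minimum at the reactant end of the path at ωB97M-V/def2-TZVP//B3LYP-D3(BJ)/def2-SVP in the gas phase that comes to 4.4 kcal/mol.

B: Now keep the geometries and change the level.

A: Keeping the structures of the saddle point and of the minima on both sides as B3LYP-D3(BJ)/def2-SVP gave them, the barrier in electronic energy above the reactant at its lowest located minimum in the gas phase is 6.0 kcal/mol at B3LYP-D3(BJ)/def2-SVP, 7.1 kcal/mol at M06-2X/6-311+G(d,p), 7.6 kcal/mol at M06-2X/def2-TZVP, 6.5 kcal/mol at ωB97X-D/def2-SVP and 4.4 kcal/mol at ωB97M-V/def2-TZVP.

B: And each shift against the level of the geometry?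

A: In electronic energy in the gas phase, the change from B3LYP-D3(BJ)/def2-SVP to M06-2X/6-311+G(d,p)//B3LYP-D3(BJ)/def2-SVP raises the barrier, counted from the reactant at its lowest located minimum, by 1.1 kcal/mol. Next, in electronic energy in the gas phase, the change from B3LYP-D3(BJ)/def2-SVP to M06-2X/def2-TZVP//B3LYP-D3(BJ)/def2-SVP raises the barrier, counted from the reactant at its lowest located minimum, by 1.6 kcal/mol. Then, in electronic energy in the gas phase, the change from B3LYP-D3(BJ)/def2-SVP to ωB97X-D/def2-SVP//B3LYP-D3(BJ)/def2-SVP moves the barrier, counted from the reactant at its lowest located minimum, by 0.5 kcal/mol, which counts as about the same.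

B: The medium remains. What do the continuum models do?

A: Going from the gas phase to a conductor-like polarizable continuum model of acetonitrile at B3LYP-D3(BJ)/def2-SVP, in electronic energy, raises the barrier, counted from the reactant at its lowest located minimum, by 1.3 kcal/mol. Next, going from the gas phase to the SMD (solvation model based on density) continuum model of acetonitrile at B3LYP-D3(BJ)/def2-SVP, in electronic energy, raises the barrier, counted from the reactant at its lowest located minimum, by 1.4 kcal/mol.

B: And the other solvent?

A: Going from the gas phase to a conductor-like polarizable continuum model of toluene at B3LYP-D3(BJ)/def2-SVP, in electronic energy, moves the barrier, counted from the reactant at its lowest located minimum, by 0.7 kcal/mol, which counts as about the same. With the second model, going from the gas phase to the SMD (solvation model based on density) continuum model of toluene at B3LYP-D3(BJ)/def2-SVP, in electronic energy, raises the barrier, counted from the reactant at its lowest located minimum, by 1.3 kcal/mol.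

B: Where does the step lead?

A: The step has a -33.1 kcal/mol reaction energy in electronic energy between the minima at the two ends of the path at B3LYP-D3(BJ)/def2-SVP in the gas phase. It also has a -42.2 kcal/mol reaction energy in electronic energy between the minima at the two ends of the path at ωB97M-V/def2-TZVP//B3LYP-D3(BJ)/def2-SVP in the gas phase.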